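I begin with the drawing: `O=c1o[cH:2][cH:5][cH:4][c:9]1C(F)(F)F.CC(C)(C)[C:1]#[CH:8]>>CC(C)(C)[C:1]1=[CH:8][C@@:9]2(C(F)(F)F)C(=O)O[C@@H:2]1[CH:5]=[CH:4]2`. The ring is six-membered. C9 carries the trifluoromethyl group and stands next to the ring carbonyl carbon. C2 carries a hydrogen and is bonded to the ring oxygen. C5 and C4 lie between them, with a hydrogen each. In the alkyne, C1 carries the tert-butyl group and C8 carries a hydrogen.

As drawn, from left to right, this step is a Diels-Alder reaction of a 2-pyrone with an alkyne.

I read the new bonds off the product. C9-C8 forms, and C2-C1 forms. So the carbon with the trifluoromethyl group meets the hydrogen-bearing end of the alkyne, and the carbon beside the ring oxygen meets the carbon with the tert-butyl group. In the drawing, C9-C4 drops to a single bond, C5-C2 drops to a single bond, and C4-C5 rises to a double bond. C8-C1 is triple on the left and double on the right. The carbonyl carbon and the ring oxygen stay as a bridge between C9 and C2.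

Now the open questions. How high is the saddle point? How much energy separates the two sides? What happens to each number when I change the level?

The saddle point and the minima on both sides were optimised at B3LYP-D3(BJ)/def2-SVP. The level is B3LYP-D3(BJ)/def2-SVP in the gas phase and the energies are given in electronic energy, unless something else is named; a barrier is counted from the separated molecules. On these geometries the calculation gives a barrier of 18.2 kcal/mol at B3LYP-D3(BJ)/def2-SVP in the gas phase, in electronic energy, above the separated molecules. For the whole step it finds a reaction energy of -38.5 kcal/mol at B3LYP-D3(BJ)/def2-SVP in the gas phase, in electronic energy, between the separate, relaxed molecules of the two sides.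

Every other level here is a single point on those same geometries. I change the basis set next. On those same geometries I now have a barrier of 17.2 kcal/mol at B3LYP-D3(BJ)/6-31G(d)//B3LYP-D3(BJ)/def2-SVP in the gas phase, in electronic energy, above the separated molecules. The two sides are separated by a reaction energy of -39.1 kcal/mol at B3LYP-D3(BJ)/6-31G(d)//B3LYP-D3(BJ)/def2-SVP in the gas phase, in electronic energy, between the separate, relaxed molecules of the two sides. From B3LYP-D3(BJ)/def2-SVP to B3LYP-D3(BJ)/6-31G(d)//B3LYP-D3(BJ)/def2-SVP the barrier, counted from the separated molecules, moves by 1.0 kcal/mol, which counts as about the same; both barriers are in electronic energy in the gas phase.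

Now I change the functional and go back to the basis set of the geometry's own level. On those geometries again, I find a barrier of 15.9 kcal/mol at PBE0-D3(BJ)/def2-SVP//B3LYP-D3(BJ)/def2-SVP in the gas phase, in electronic energy, above the separated molecules. For the two sides I get a reaction energy of -48.7 kcal/mol at PBE0-D3(BJ)/def2-SVP//B3LYP-D3(BJ)/def2-SVP in the gas phase, in electronic energy, between the separate, relaxed molecules of the two sides. From B3LYP-D3(BJ)/def2-SVP to PBE0-D3(BJ)/def2-SVP//B3LYP-D3(BJ)/def2-SVP the barrier, counted from the separated molecules, falls by 2.3 kcal/mol; both barriers are in electronic energy in the gas phase.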